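What does it cost to go from left to right in `COC[C:4]1=[N:1][C@H:3](C)[CH2:2]1>>COC[C:4](/[N:1]=[CH:3]/C)=[CH2:2]`?

As drawn, from left to right, this step is a four-electron ring opening of a 1-azetine.

Let us start with the left side of the board. We have a four-membered ring made of C4, N1, C3 and C2. C4 and N1 share the drawn double bond, and C4 also carries the methoxymethyl group. C3 is a stereocentre bearing a methyl group and one hydrogen, and C2 is the ring methylene. On the right the ring is gone, and we have an open chain with a double bond at each end of the C4-N1 link.

Now we can list the changes. C2-C3 breaks. C2-C4 rises to a double bond. N1-C3 rises to a double bond. C4-N1 drops to a single bond. One bond breaks, no new pair of atoms is joined, and the other three bonds change only in order.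

That leaves us with some open questions. How long is C2-C3 at the transition state? Have the double bonds of the right side begun to appear there? Does charge gather on either carbon of the breaking bond? And how high is the pass?

Take the length first. The path opens with C2-C3 measuring 1.56 Å at the reactant end of the path, and the transition state has C2-C3 measuring 2.12 Å at the transition state.

By bond order is meant the Wiberg bond order in the IAO basis, by charge the IAO charge, at B3LYP-D3(BJ)/def2-SVP.

At that transition state we find C2-C3 with a bond order of 0.58 at the transition state, and C2-C3 has covered 44% of the way to its product bond order. The three remaining bonds stand at C2-C4 with a bond order of 1.32, N1-C3 with a bond order of 1.32 and C4-N1 with a bond order of 1.55. This is a central transition state.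

Now we turn to the two carbons of the breaking bond. We begin with a charge of -0.30 e on C2 at the reactant end of the path and a charge of 0.03 e on C3. The transition state holds a charge of -0.36 e on C2 at the transition state and a charge of 0.07 e on C3.

What does the route look like between the two ends? The path has a single stage.

Now for the height of the pass. Energies are given in electronic energy at ωB97M-V/def2-TZVP//B3LYP-D3(BJ)/def2-SVP in the gas phase, unless something else is named, and a barrier is counted from the minimum at the reactant end of the path. The calculation places this step at a 34.4 kcal/mol barrier in electronic energy above the minimum at the reactant end of the path at ωB97M-V/def2-TZVP//B3LYP-D3(BJ)/def2-SVP in the gas phase.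

What about a continuum around the molecule? Going from the gas phase to the SMD (solvation model based on density) continuum model of acetonitrile at B3LYP-D3(BJ)/def2-SVP, in electronic energy, moves the barrier, counted from the reactant at its lowest located minimum, by 0.8 kcal/mol, which counts as about the same.

Finally, where does the step end? The open chain on the right comes out with a reaction energy in electronic energy between the minima at the two ends of the path at ωB97M-V/def2-TZVP//B3LYP-D3(BJ)/def2-SVP in the gas phase that comes to -2.9 kcal/mol.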